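Only the structures and the bonds that change lay before the forecaster; no number of the calculation did. The reaction as drawn is `n1(ncc([c:1](c1=O)[Cl:9])OCC)C1CCCCC1.c1[c:6](ccc(c1)F)[O-:4]>>C(C)Oc1cnn(C2CCCCC2)c([c:1]1[O:4][c:6]1ccc(F)cc1)=O.[Cl-:9]`. What happens here is an attack by an anion at an aromatic carbon that carries a halogen. The substrate is built on a six-membered ring with two adjacent nitrogen atoms, and a cyclohexyl group stands on one of them. C1 bears Cl9 and lies between the carbonyl carbon and the carbon that bears the ethoxy group. The 4-fluorophenoxide carries its negative charge on O4, and O4 is joined to C6. Between the two sides C1-O4 forms and C1-Cl9 breaks, and chloride is the second product.

The forecaster reasoned that C1 would be poorly activated because the added charge could not flow directly onto the carbonyl oxygen. The forecaster expected the ethoxy group to donate electrons into that position and to destabilise the charge. The forecaster judged the 4-fluorophenoxide a delocalised and fairly weak nucleophile. The forecaster concluded that poor activation and the ethoxy group should decide the height of the barrier. The forecaster pictured a transition state that looks like an adduct. It expected the carbon-oxygen bond to be largely formed there. It expected the carbon-chlorine bond to be stretched, because chloride should be a good leaving group and the ring should hold charge only moderately.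

Gas-phase free energy (298 K and 1 atm, low modes treated after Grimme) is meant, measured from the complex of both partners. The source of both geometries and energies is a neural network potential named OrbMol v2. This step has a barrier of 11.4 kcal/mol, and the blind guess of 23.0 kcal/mol for the barrier turned out 11.6 kcal/mol too high. Across the whole step the calculation gives a -25.2 kcal/mol reaction energy between the minima at either end, where the products remain together as one complex. The start is one located arrangement of the partners, in one conformer, which need not be the lowest.

The structure of the saddle point comes next. Charges and Wiberg bond orders come from GFN2-xTB. The computation gives a bond order of 0.40 for C1-O4 at the saddle, a bond order of 0.95 for C1-Cl9 and a bond order of 1.23 for C6-O4. The substrate has taken up electron density at the saddle point, and the 4-fluorophenoxide has given up electron density at the saddle point.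

The bond to oxygen appears as C1-O4 at 1.37 Å at the path's product end. Against that stands C1-O4 at 1.86 Å in the transition structure, and the forecast of 1.85 Å for C1-O4 was 0.01 Å too short. The bond to chlorine shows C1-Cl9 at 1.71 Å at the path's reactant end. Beside it the optimised structure has C1-Cl9 at 1.75 Å at the saddle point, and the guess of 2.15 Å for C1-Cl9 proved 0.40 Å too long. The potential was fitted to ωB97M-V/def2-TZVPD. To agree with DFT on steps of this kind, the energy of the saddle point was lowered by three tenths of a kcal/mol.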